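`Fc1cccc([C:6]2=[CH:3][CH:2]=[CH:9][C@@H:7]2[SiH3:5])c1`

Exam question: in the step below, where does the silyl group end up, which bonds change, and how high is the barrier?

C7 is the one saturated carbon of the ring as drawn, and it carries the silyl group and one hydrogen. Its neighbour C6 is a doubly bonded ring carbon with no hydrogen, and it carries a fluorophenyl group whose fluorine stands meta to the ring bond. C3, C2 and C9 each carry one hydrogen. The reaction as drawn is `Fc1cccc([C:6]2=[CH:3][CH:2]=[CH:9][C@@H:7]2[SiH3:5])c1>>Fc1cccc([C@@:6]2([SiH3:5])[CH:3]=[CH:2][CH:9]=[CH:7]2)c1`. The ring has five carbons, linked C6, C3, C2, C9, C7 and back to C6. In the reactant the double bonds are C6-C3 and C2-C9, with C3-C2 as the single bond between them.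

Comparing the two sides, the silicon atom Si5 has shifted to the neighbouring ring carbon: Si5-C6 forms and Si5-C7 breaks. The hydrogen on C7 stays on C7, and the ring stays whole. The remaining changes can be worked out by counting bonds at each atom. C6 now holds the aryl group, silicon, C3 and C7, which makes four single bonds, so C6-C3 drops to a single bond. C7 has parted with silicon, so C7-C9 rises to a double bond. C9 can carry only one double bond, so C2-C9 drops to a single bond. C3 and C2 are each left one bond short, so C3-C2 rises to a double bond. The product again has two ring double bonds joined by one single bond, and C6 is now its saturated ring carbon, bearing both the aryl group and the silyl group. All six changes belong to the same step.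

Each number in a solvent rests on single points at the gas-phase geometries, in electronic energy at B3LYP-D3(BJ)/def2-SVP, and is set against the gas phase; the barrier is counted from the minimum at the reactant end of the path; up to 0.5 kcal/mol counts as about the same.

For this silyl shift the calculation gives a barrier of 17.1 kcal/mol in the gas phase.

In acetonitrile the conductor-like model raises the barrier by 0.1 kcal/mol and SMD raises it by 0.2 kcal/mol: both count as about the same as in the gas phase.

In toluene the conductor-like model leaves the barrier unchanged to the tenth of a kcal/mol and SMD raises it by 0.2 kcal/mol: both count as about the same as in the gas phase.

Between the two solvents in the conductor-like model the barrier differs by 0.1 kcal/mol, which counts as about the same.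

Charges are IAO charges.

The labelled atoms as drawn are the silicon of the silyl group, Si5, and the ring carbons C6, C3, C2, C9 and C7: Si5-C6 forms, Si5-C7 breaks, C7-C9 rises to a double bond, C3-C2 rises to a double bond, C6-C3 drops to a single bond and C2-C9 drops to a single bond.

At the transition state the labelled atoms bear about as much charge, signs aside, as at the reactant end of the path.

In every 100 steps computed alike whose labelled atoms bear about as much charge, signs aside, at the transition state, acetonitrile in the conductor-like model lowers the barrier in 54, raises it in 13 and leaves it about the same in 33: this step belongs to the 33 with about the same barrier; in SMD acetonitrile leaves this step's barrier about the same.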